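Start with what stands on the reacting atoms. In the nitrile oxide `N#Cc1cccc([C:9]#[N+:1][O-:2])c1`, C9 carries a benzene ring with a cyano group meta to it, and N1 links C9 to the terminal oxygen O2. In the alkene `C[C:5](F)=[CH2:8]`, C5 carries a methyl group and a fluorine, while C8 is a methylene end with two hydrogens.

Which atoms can join? Each end of the dipole can meet either end of the alkene, and that gives a fork. The path with the substituted carbon at carbon runs `N#Cc1cccc([C:9]#[N+:1][O-:2])c1.C[C:5](F)=[CH2:8]>>C[C@@:5]1(F)[C:9](c2cccc(C#N)c2)=[N:1][O:2][CH2:8]1`. Here C9-C5 forms and O2-C8 forms. The path with the substituted carbon at oxygen runs `N#Cc1cccc([C:9]#[N+:1][O-:2])c1.C[C:5](F)=[CH2:8]>>C[C@:5]1(F)[O:2][N:1]=[C:9](c2cccc(C#N)c2)[CH2:8]1`. Here C9-C8 forms and O2-C5 forms. On both paths C5-C8 drops to a single bond, N1-C9 drops from a triple to a double bond, and the reacting atoms form a ring of five atoms at the transition state.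

Which pairing should have the smaller barrier? The forecaster reasoned that the cyano group on the aryl ring would lower the empty orbital of the dipole. It reasoned that the filled orbital of the alkene would meet that empty orbital as the main interaction. The forecaster expected C9 to have the larger coefficient in that interaction. It thought that the methyl group and the fluorine on C5 would polarise the filled orbital toward C8. C9 should therefore pair with C8, and O2 would be left for C5. The forecaster argued that a bond from C9 to C5 would cost more than a bond from C9 to the bare methylene C8. It thought that the small oxygen atom would tolerate the substituted carbon. The forecaster expected that the path with the substituted carbon at oxygen would have the lower barrier. The forecaster judged that the alkene would be only moderately polarised, and it guessed the size of the gap on those grounds.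

The level is ωB97M-V/def2-TZVP//B3LYP-D3(BJ)/def2-SVP in the gas phase and the energies are given in electronic energy, unless something else is named; a barrier is counted from the separated molecules. On the two barriers: the blind forecast that the substituted carbon at oxygen path would have the lower barrier holds: the barrier in electronic energy above the separated molecules at ωB97M-V/def2-TZVP//B3LYP-D3(BJ)/def2-SVP in the gas phase on the substituted carbon at oxygen path, 14.0 kcal/mol, is lower than that on the substituted carbon at carbon path, 18.5 kcal/mol. The blind forecast of 4.0 kcal/mol for the gap by which the substituted carbon at oxygen path would lie below the other, both barriers taken in electronic energy above the separated molecules at ωB97M-V/def2-TZVP//B3LYP-D3(BJ)/def2-SVP in the gas phase, came out 0.5 kcal/mol too small, which counts as a hit.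

The barrier in electronic energy above the separated molecules at ωB97M-V/def2-TZVP//B3LYP-D3(BJ)/def2-SVP in the gas phase of the substituted carbon at oxygen path lies 4.5 kcal/mol below that of the substituted carbon at carbon path. The substituted carbon at oxygen path is favoured over the substituted carbon at carbon path, of the paths computed. How far does the gap hang on the method? The barrier in electronic energy above the separated molecules at B3LYP-D3(BJ)/def2-SVP in the gas phase on the substituted carbon at carbon path, 13.1 kcal/mol, is higher than that on the substituted carbon at oxygen path, 8.9 kcal/mol. And how do the two rings compare once closed? The reaction energy in electronic energy between the separate, relaxed molecules of the two sides at ωB97M-V/def2-TZVP//B3LYP-D3(BJ)/def2-SVP in the gas phase on the substituted carbon at carbon path, -47.7 kcal/mol, is higher than that on the substituted carbon at oxygen path, -59.2 kcal/mol.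

What do the two transition states look like? Charges are IAO charges and bond orders are Wiberg bond orders in the IAO basis, at B3LYP-D3(BJ)/def2-SVP. The transition state is early in both paths. Of the new bonds, C9-C5 has covered 32% of the way to its product bond order at the transition state of the substituted carbon at carbon path, and O2-C8 has covered 28% of the way to its product bond order. Turning to the other path, C9-C8 has covered 29% of the way to its product bond order at the transition state of the substituted carbon at oxygen path, and O2-C5 has covered 17% of the way to its product bond order.

Where does the charge sit at these two saddle points? At the nitrile oxide carbon, the charge on C9 at the transition state of the substituted carbon at carbon path, 0.01 e, and that at the transition state of the substituted carbon at oxygen path, 0.03 e, are about the same. On the alkene carbons the first path shows a charge of 0.27 e on C5 at the transition state of the substituted carbon at carbon path and a charge of -0.28 e on C8. The second path shows a charge of 0.34 e on C5 at the transition state of the substituted carbon at oxygen path and a charge of -0.37 e on C8. That leaves the oxygen of the dipole: the charge on O2 at the transition state of the substituted carbon at oxygen path, -0.32 e, is more negative than that at the transition state of the substituted carbon at carbon path, -0.28 e.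

Does the charge on O2 go along with the barrier here?

In this pair the lower barrier in electronic energy above the separated molecules at ωB97M-V/def2-TZVP//B3LYP-D3(BJ)/def2-SVP in the gas phase goes with the more negative charge on O2 at the transition state.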